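Groups at the reacting atoms in `[Cl:4][C:7][Cl:3].Fc1ccccc1[C:5]#[C:6]c1ccccc1>>Fc1ccccc1[C:5]1=[C:6](c2ccccc2)[C@:7]1([Cl:4])[Cl:3]`: C7 bears the two chlorines, Cl3 and Cl4; C5 bears a phenyl ring with fluorine on the ring carbon right next to the point of attachment, an ortho-fluorophenyl group; C6 bears a plain phenyl ring. The step drawn here, read from left to right, is an addition of a singlet carbene to an alkyne (a cyclopropene forms). Left side: two molecules. One is dichlorocarbene, a molecule of three atoms, and its C7 is drawn with two bonds and no formal charge. The other is an unsymmetrical diarylalkyne, with C5 and C6 as the two carbons of its one triple bond. C5 and C6 are inequivalent as drawn, so C7-C5 and C7-C6 are two different bonds. Right side: one molecule, a dichlorocyclopropene, with C5, C6 and C7 as the atoms of a three-membered ring. C7 is now the saturated ring carbon, drawn with four bonds. Two bonds form, C7-C5 and C7-C6. No bond breaks outright as drawn. C5-C6 is a triple bond on the left and a double bond on the right, so one of the bonds between those two atoms is gone. Every atom of the two molecules on the left is in the product, and no by-product is drawn. A single level serves throughout, B3LYP-D3(BJ)/def2-SVP in the gas phase, for geometries and harmonic frequencies too; throughout this class two molecules become one; both reaction energies are differences between the separate, relaxed molecules of the two sides, product side less reactant side. This step's reaction energy: -77.8 kcal/mol in electronic energy, -74.3 kcal/mol with zero-point energy; the correction is +3.5 kcal/mol. Zero-point energy is what vibrations hold even at absolute zero; one molecule made from two has more vibrations than the two had together. Across all classes, over 22,029 computed steps in which two molecules become one (none larger than 28 non-hydrogen atoms), the correction has a median of +4.5 kcal/mol, and four in five lie between +3.4 kcal/mol and +5.6 kcal/mol; so a step of no known class is estimated by its electronic reaction energy plus 4.5 kcal/mol, with 1.1 kcal/mol as the margin. That count is mostly of cycloadditions, though, and a whole class of any kind can lie outside its margin. For the 239 steps counted in this class alone the correction has a median of +3.7 kcal/mol and spans +3.4 kcal/mol to +3.9 kcal/mol in four cases of five; this step lies inside that range. The finer rule puts the reaction energy with zero-point energy of a further step of the class at its electronic reaction energy plus 3.7 kcal/mol, margin 0.3 kcal/mol, that range's farthest reach from its median; a margin here is on the correction alone, not on the reaction energy's own accuracy. Here the rule by the count of molecules yields -73.3 kcal/mol and the calculation -74.3 kcal/mol: a gap of 1.0 kcal/mol, inside that rule's margin of 1.1 kcal/mol. With the class's median instead, -77.8 kcal/mol plus 3.7 kcal/mol makes -74.1 kcal/mol, 0.2 kcal/mol away from the computed -74.3 kcal/mol, inside the class's margin of 0.3 kcal/mol; here the class's rule comes nearer. B3LYP-D3(BJ)/def2-SVP puts this step's electronic reaction energy too low: on the same geometries ωB97M-V/def2-TZVP gives -71.8 kcal/mol.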